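Bonds first, on this step: `[Pd:1](<-[P:2](C(C)(C)C)(C(C)(C)C)C(C)(C)C)([C@H:6](C(OC)=O)[CH2:5]c1c(C)cc(OC)c2C(C=CC(c12)=O)=O)[Cl:4]>>[PdH:1]<-1(<-[CH:6](=[CH:5]1c1c(C)cc(c2C(C=CC(c12)=O)=O)OC)C(=O)OC)([Cl:4])<-[P:2](C(C)(C)C)(C(C)(C)C)C(C)(C)C`

As drawn, Pd1-H5 forms, and C5-H5 breaks; C5 joins Pd1 as part of the bound alkene. In kind, the step is a beta-hydride elimination at palladium. In the starting complex Pd1 carries tri-tert-butylphosphine and chloride. C5 carries a naphthoquinone through its benzene ring, which bears methyl and methoxy groups, and C6 carries a methyl ester. This is one step of the cycle, from a complex treated as formed. It is not drawn, but at the start H5 and C5 are already held by Pd1, an agostic contact. Both energies and geometries were taken from OrbMol v2, a neural network potential.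

The forecaster worked blind, with the structures, the kind of step and a remark on the starting form in hand, and no number. The forecaster read a T-shaped palladium under a very bulky phosphine, with the fourth site filled by the agostic C5-H5 bond opposite chloride, and reasoned that a stretched bond already touching the metal needed little reorganisation, so the barrier looked small. Chloride seemed to pull only weakly, leaving the site across from it free to hold the arriving hydride firmly, while the strongly pulling phosphine opposite C6 weakened Pd1-C6 and helped it turn into a side-on hold on the alkene. The ester made C6 a firmly held donor, which added a little cost, and the aryl quinone on C5 pressed against the tert-butyl groups as C5 moved toward the metal, its gain in conjugation limited by a twisted ring. The product, an electron-poor alkene on a metal hydride, looked slightly uphill, a strong carbon-hydrogen bond being traded for a metal-hydrogen bond and a side-on hold, with back-donation into the alkene softening the penalty. The saddle point was pictured as late, with Pd1-H5 almost fully formed and C5-H5 substantially broken.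

Now the calculation, geometry first. C5-H5 passes from 1.22 Å at the outset to 1.64 Å at the top. The guess for C5-H5 in the transition structure, 1.50 Å, was 0.14 Å too short. At the top Pd1-H5 is 1.54 Å, at the finish 1.51 Å. The guess of 1.61 Å for Pd1-H5 at the saddle came out 0.07 Å too long. Pd1-C5 goes from 2.29 Å at the outset to 2.27 Å at the top. At the top Pd1-C6 comes to 2.17 Å; it is 2.04 Å at the outset and 2.37 Å at the finish. At the top Pd1-P2 is 2.32 Å; it is 2.39 Å at the outset and 2.27 Å at the finish. At the outset C6-C5 is 1.47 Å, at the top 1.40 Å, at the finish 1.36 Å. At the outset Pd1-Cl4 is 2.33 Å, at the top 2.38 Å, at the finish 2.42 Å. The angle C5-H5-Pd1 moves from 92° at the top to 74° at the finish. At the start C6 stands across Pd1 from P2, at the end the former H5 from Cl4; forms with the ligands rearranged were not examined. At the end the two groups on the bound alkene stand on opposite sides of the double bond.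

On to the energies. OrbMol v2 imitates ωB97M-V/def2-TZVPD, and a small network taught at that level on like steps corrected its electronic energies. Electronic energies hold no zero-point energy, and a hydrogen moves in this step. Energies are gas-phase electronic energy, measured from the starting form. The step has a 1.9 kcal/mol barrier. The barrier comes from a single initial conformer. The guess of 5.0 kcal/mol for the barrier lay 3.1 kcal/mol too high. The second minimum sits 1.8 kcal/mol below the first. The guess for the end minus the start, 3.0 kcal/mol, came out 4.8 kcal/mol too high. One barrier of the step, forward or back, is near the error of the method.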